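At the reactant end of the path stands `Fc1cc(F)cc([C@H:8]([CH2:5][CH:1]=[CH2:7])[CH:9]=[CH2:4])c1`, a hexadiene chain with every bond still as drawn. C8 is the carbon that carries the difluorophenyl ring, and it is bonded to the methylene C5 on one side and to the vinyl carbon C9 on the other. C5 is attached to C1, which is doubly bonded to the terminal C7; C9 is doubly bonded to the terminal C4. The product, `Fc1cc(F)cc(/[CH:8]=[CH:9]/[CH2:4][CH2:7][CH:1]=[CH2:5])c1`, has the same six carbons joined in another way. C7-C4 is the new bond, linking the two former chain ends. C5-C8 breaks. C1-C5 rises to a double bond and C8-C9 rises to a double bond, the second of these now standing next to the aryl ring. C7-C1 drops to a single bond, and C9-C4 drops to a single bond. In the calculated transition state the reacting atoms form a ring of six atoms, in the boat shape.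

Three matters are left open by the drawings. How high is the barrier? Where along the path does the transition state lie? And do the making of one sigma bond and the breaking of the other proceed side by side, or does one run in front?

Two conventions are needed for what comes next. For the energies, unless something else is named, an energy here is an electronic energy at B3LYP-D3(BJ)/def2-SVP in the gas phase, and a barrier is counted from the minimum at the reactant end of the path. For the extent of bonding, the bond orders are of Wiberg's kind, in the IAO basis.

The place to look near the start of the stretch is the pair of terminal carbons C7 and C4, and beside it the bond that holds C5 to the benzylic carbon: at 2% of the stretch of the path in which the bonds change the electronic energy at B3LYP-D3(BJ)/def2-SVP in the gas phase is 16.3 kcal/mol above the minimum at the reactant end of the path, with C7-C4 at 2.77 Å (bond order 0.02), C5-C8 at 1.70 Å (0.87).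

The next thing to look for is the top of the profile. In the calculation, the transition state comes at 49% of the stretch of the path in which the bonds change, and judged by how far the bond changes have come, the transition state is central. The profile itself has a 33.9 kcal/mol barrier in electronic energy above the minimum at the reactant end of the path at B3LYP-D3(BJ)/def2-SVP in the gas phase. A single-point energy on the same geometries yields a 43.2 kcal/mol barrier in electronic energy above the minimum at the reactant end of the path at ωB97M-V/def2-TZVP//B3LYP-D3(BJ)/def2-SVP in the gas phase.

On the question of sequence, the bond orders followed over the whole stretch are what count. By that criterion, along the path C7-C4 lags behind C5-C8. The same analysis locates each change: C5-C8 is half changed at 40% of the stretch of the path in which the bonds change, whereas C7-C4 is half changed at 61% of that stretch. As to intermediates or plateaus, the path runs in one stage.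

What remains is the product end, where the attention goes once again to the distance between the two former termini and to the gap that has opened between C5 and C8: at 97% of the stretch of the path in which the bonds change the electronic energy at B3LYP-D3(BJ)/def2-SVP in the gas phase is 12.3 kcal/mol above the minimum at the reactant end of the path, with C7-C4 at 1.71 Å (bond order 0.89), C5-C8 at 2.66 Å (0.03).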